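`O=[C:4]1[CH:1]=[C:2](Cl)[C@H:5]1c1cccnc1`

What has to be made and broken among C4-C5, C4-C1, C1-C2 and C2-C5 in `O=[C:4]1[CH:1]=[C:2](Cl)[C@H:5]1c1cccnc1>>O=[C:4]=[CH:1]/[C:2](Cl)=[CH:5]/c1cccnc1`?

The step drawn here, read from left to right, is an electrocyclic ring opening of a cyclobutenone to a vinylketene.

Which bonds change as drawn? One bond breaks: C4-C5, the ring bond between the carbonyl carbon and the carbon that bears the pyridine ring. No new pair of atoms is joined. C4-C1 rises to a double bond, and C2-C5 rises to a double bond as well. C1-C2, the double bond of the ring, drops to a single bond.

What are the two molecules? The reactant is a ketone in a four-membered ring, with one double bond in the ring and with a chlorine and a pyridine ring as substituents. The product is an open chain: a ketene at one end, a pyridine ring at the other, and a chlorine-bearing double bond between them.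

What sits at the reacting atoms? C4 carries the oxygen, and in the product it has two double bonds, one to that oxygen and one to C1. Chlorine sits on C2. C5 bears a hydrogen and the pyridine ring, bound through the ring carbon meta to the nitrogen. C5 is a stereocentre in the reactant. In the product, the new C2-C5 double bond is drawn with the chlorine and the pyridine ring on the same side.

A reaction energy here is the product side's energy less the reactant side's, taken between the reactant and the product, each at its lowest located minimum; the class is one in which one molecule becomes another; everything here is at B3LYP-D3(BJ)/def2-SVP in the gas phase, the geometries and harmonic frequencies too; each species counts as an ideal gas at 1 atm, 298.15 K.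

A correction of -1.5 kcal/mol leads from this step's reaction energy of -6.9 kcal/mol in electronic energy to -8.4 kcal/mol in free energy.

The number of molecules stays the same, so translation and nearly all rotation carry over: the entropy term alone comes to -1.0 kcal/mol; the remaining -0.5 kcal/mol of the correction comes from zero-point energy and thermal enthalpy.

Whatever the class, over 14,077 computed steps in which one molecule becomes another, the largest with 26 non-hydrogen atoms, 0.0 kcal/mol is the median correction, and from -1.7 kcal/mol to +2.8 kcal/mol lie four in five; so a step of no known class is estimated by its electronic reaction energy unchanged, with 2.8 kcal/mol as the margin.

Set apart as this class, 919 counted steps show a median correction of -1.8 kcal/mol, with -2.7 kcal/mol to -0.9 kcal/mol for four in five; the step told here stands inside that range.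

The finer rule puts the reaction energy in free energy of a further step of the class at its electronic reaction energy less 1.8 kcal/mol, margin 0.9 kcal/mol, as far as that range reaches from the median; the two margins come from how far the corrections scatter; the error of the level itself is in neither.

On this step the coarser rule adds nothing: -6.9 kcal/mol against -8.4 kcal/mol computed, 1.5 kcal/mol apart, inside the coarser rule's margin of 2.8 kcal/mol.

Worked with the class's median, -6.9 kcal/mol less 1.8 kcal/mol comes to -8.7 kcal/mol, 0.3 kcal/mol from the computed -8.4 kcal/mol, inside the class's margin of 0.9 kcal/mol; here the class's rule comes nearer.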